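`CC[C:2](C(=O)OC)=[N+:3]=[N-:9].N#CC[C:8]#[CH:7]>>CC[C@:2]1(C(=O)OC)[N:3]=[N:9][C:8](CC#N)=[CH:7]1`

`CC[C:2](C(=O)OC)=[N+:3]=[N-:9].c1cc([C:8]#[CH:7])ccn1>>CC[C@@:2]1(C(=O)OC)[N:3]=[N:9][C:8](c2ccncc2)=[CH:7]1`

Taken from left to right as drawn, the one reaction is a 1,3-dipolar cycloaddition of a diazo compound to an alkyne and so is the other.

Same in both, the cyanomethyl member and the 4-pyridyl member: the left-hand side holds one diazo compound, where C2 carries an ethyl group and a methyl ester group and is bonded to N3, which is bonded to N9. Next to it stands one terminal alkyne, with C8 triple-bonded to C7 and the hydrogen on C7. The right-hand side of each is a single molecule with a five-membered ring running C2, N3, N9, C8, C7 and back to C2. Two bonds are new on the right: C2-C7 forms and N9-C8 forms. C2-N3 drops to a single bond, and C7-C8 drops to a double bond. No bond between two atoms is gone outright. The formal plus on N3 and the formal minus on N9 are absent from the ring. C2 ends up with four different groups: ethyl, ester, N3 and C7. The one changed group is the substituent on C8. In the cyanomethyl member it is a methylene carrying a cyano group; in the 4-pyridyl member it is a pyridine ring attached through the carbon opposite its ring nitrogen. On each side it sits directly on C8, an atom whose bonds change: on the left on the alkyne carbon, on the right on the ring carbon bonded to N9 and C7.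

Neither the kind of energy nor the medium changes: each number is an electronic reaction energy in the gas phase; the four numbers rest on the structures optimised at B3LYP-D3(BJ)/def2-SVP; both reaction energies are defined alike: the difference between the separate, relaxed molecules of the two sides, with the left-hand side subtracted; a difference of 1.0 kcal/mol or less is too close to call; above that, the lower reaction energy is the more negative or less positive one.

At B3LYP/def2-SVP the reaction energy of the cyanomethyl member is -41.4 kcal/mol and that of the 4-pyridyl member -38.7 kcal/mol: the cyanomethyl member is lower in reaction energy by 2.7 kcal/mol.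

At B3LYP-D3(BJ)/def2-SVP the cyanomethyl member shows a reaction energy of -49.1 kcal/mol, the 4-pyridyl member one of -46.9 kcal/mol: the cyanomethyl member is lower in reaction energy by 2.2 kcal/mol.

Subtracting the cyanomethyl member's reaction energy from the 4-pyridyl member's gives the energy of a formal exchange: the 4-pyridyl member's reaction forwards, the cyanomethyl member's backwards.

Between B3LYP/def2-SVP and B3LYP-D3(BJ)/def2-SVP the shifts in reaction energy are -7.7 kcal/mol for the cyanomethyl member, -8.2 kcal/mol for the 4-pyridyl member: the difference goes from +2.7 kcal/mol to +2.2 kcal/mol, a change of 0.5 kcal/mol.

In this class, where 329 pairs of 315 reactions are counted, signs aside, the median is 6.8 kcal/mol for a reaction energy's shift and 0.7 kcal/mol for a difference's change, and 1.7 kcal/mol bounds the change in eight pairs out of ten; of 241 pairs with a lower member at B3LYP/def2-SVP, that member is still the lower at B3LYP-D3(BJ)/def2-SVP in 218, the other one in 5, and the call is too close in 18; this pair was itself counted.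

If a further pair from the class is to be judged, the difference at B3LYP/def2-SVP serves as the estimate at B3LYP-D3(BJ)/def2-SVP, to within 1.7 kcal/mol eight times out of ten; the lower member stays the lower in 218 of 241 pairs that can be ranked; single reaction energies are shifted at least twice as much, 6.8 kcal/mol against 0.7 kcal/mol in the median; the 1.7 kcal/mol reflects how the differences scatter, not how accurate either level is.

This pair: a change of 0.5 kcal/mol in the difference, within the 1.7 kcal/mol that covers eight pairs in ten; the cyanomethyl member stays the lower member, at B3LYP/def2-SVP and at B3LYP-D3(BJ)/def2-SVP.

How often such an estimate holds was counted on some computed cases of the class; for further cases it may hold less often.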